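In `COC(C)(C)[C:7]#[CH:6].C[S:1][OH:3]>>COC(C)(C)/[CH:7]=[CH:6]/[S@@:1](C)=[O:3]`, the bonds C6-S1 and C7-H3 have to be made and O3-H3 has to be broken. The step drawn here, read from left to right, is a syn addition of a sulfenic acid to an alkyne over five centres, giving the vinyl sulfoxide. The alkyne `[CH:6]#[C:7]C(C)(C)OC` is terminal: C6 carries one hydrogen, and C7 carries a quaternary carbon that holds two methyl groups and a methoxy group. The sulfenic acid `C[S:1][OH:3]` has a divalent sulfur, S1, bonded to a methyl group and to O3, and O3 carries H3 as its one hydrogen. H3 is delivered to C7, the internal alkyne carbon, and S1 bonds to the terminal carbon C6. In the vinyl sulfoxide `COC(C)(C)/[CH:7]=[CH:6]/[S@@:1](C)=[O:3]`, C7-C6 is drawn as a double bond with the quaternary carbon and S1 trans across it, and S1, now a stereocentre, bears the methyl group, C6 and O3, with O3 drawn doubly bonded to it and free of hydrogen. Electronic energies in the gas phase, barriers from the separated molecules; both levels on geometries from B3LYP-D3(BJ)/def2-SVP. -0.6 kcal/mol: by so much this step's barrier moves from M06-2X/def2-TZVP, 14.0 kcal/mol, to ωB97M-V/def2-TZVP, 13.4 kcal/mol. Eight of ten of the 338 steps of its class computed alike show a move between -1.1 kcal/mol and -0.3 kcal/mol, with a median of -0.6 kcal/mol: this step lies inside that span. What carries over to a next step computed alike is the barrier at M06-2X/def2-TZVP plus the class's median, with an allowance of 0.5 kcal/mol, as an estimate of the barrier at ωB97M-V/def2-TZVP: in the class itself that held for eight of ten or more of the steps. Left as it stands, this step's 14.0 kcal/mol at M06-2X/def2-TZVP lies 0.6 kcal/mol from its barrier at ωB97M-V/def2-TZVP; counting the median in, the sum is 13.4 kcal/mol, the distance 0.0 kcal/mol: within the allowance. This step is itself among the 338 steps counted.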